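`C[C:5](=[O:2])[O:3][C@@H:6](c1cccc(C#N)c1)[CH3:7]>>C[C:5]([OH:2])=[O:3].N#Cc1cccc([CH:6]=[CH2:7])c1`

`COC(=O)c1ccc([C@H:6]([CH3:7])[O:3][C:5](C)=[O:2])cc1>>COC(=O)c1ccc([CH:6]=[CH2:7])cc1.C[C:5](=[O:3])[OH:2]`

Each of the two reactions drawn here, read from left to right, is an ester pyrolysis (syn elimination of an acid from a carboxylic or carbonic ester).

Both the 3-cyanophenyl member and the 4-(methoxycarbonyl)phenyl member share one reacting core: an acetate ester whose oxygen O3 is bonded to C6, a benzylic carbon that also carries an aryl ring and the methyl carbon C7. Each molecule is the acetate of a secondary benzylic alcohol. The carbonyl carbon C5 is bonded to O3 and to the carbonyl oxygen O2, and H7 is one of the three hydrogens on C7. In both reactions H7-O2 forms, and H7-C7 and C6-O3 break. C7-C6 rises to a double bond, O3-C5 rises to a double bond, and C5-O2 drops to a single bond. The atoms H7, O2, C5, O3, C6 and C7 make up a ring of six atoms at the transition state. The one group that is changed is the substituent on the aryl ring at C6. The 3-cyanophenyl member has a cyano group meta to the ring carbon bonded to C6, and the 4-(methoxycarbonyl)phenyl member has a methoxycarbonyl group para to that ring carbon. This group stands further off, on a ring carbon that is neither a reacting atom nor next to one. Each reaction gives acetic acid, with the former H7 on O2, and a styrene that carries the aryl ring with its group, C6 and C7 being the two vinyl carbons.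

Both kinds of energy rest on the geometries computed at B3LYP-D3(BJ)/def2-SVP, and the harmonic frequencies are computed there too; a gap is called only where it is larger than 1.0 kcal/mol; the two barriers have the same kind of zero: the reactant at its lowest located minimum; all barriers here come from one level, B3LYP-D3(BJ)/def2-SVP, in the gas phase; the free energies are for 298.15 K, each molecule taken as an ideal gas at 1 atm. In electronic energy the calculation gives 44.6 kcal/mol for the 3-cyanophenyl member and 43.9 kcal/mol for the 4-(methoxycarbonyl)phenyl member: the two lie 0.7 kcal/mol apart, too close to call. The 3-cyanophenyl member's barrier stands at 39.4 kcal/mol and the 4-(methoxycarbonyl)phenyl member's at 38.0 kcal/mol in free energy; the gap is 1.4 kcal/mol, and the lower barrier is the 4-(methoxycarbonyl)phenyl member's. From electronic energy to free energy the 3-cyanophenyl member's barrier moves by -5.2 kcal/mol and the 4-(methoxycarbonyl)phenyl member's by -5.9 kcal/mol: the gap (the 4-(methoxycarbonyl)phenyl member's barrier less the 3-cyanophenyl member's) goes from -0.7 kcal/mol to -1.4 kcal/mol and so moves by 0.7 kcal/mol. Taking the counted pairs of the class together, 157 pairs of 169 reactions, a barrier's move has a median size of 4.9 kcal/mol, a gap's move one of 0.4 kcal/mol, and eight of ten gaps move by no more than 1.1 kcal/mol; of the 105 pairs whose gap is called in electronic energy, the order in free energy is the same in 98, the reverse in none and too close to call in 7; the count takes in this pair too. Where a further pair of the class comes in, the gap in free energy is usually found within 1.1 kcal/mol of the gap in electronic energy; the barriers themselves move at least twice as far: 4.9 kcal/mol in the median against 0.4 kcal/mol; the 1.1 kcal/mol comes from the spread of the gaps' moves and says nothing of the error of the harmonic treatment. The gap of this pair moves by 0.7 kcal/mol, which lies within the 1.1 kcal/mol that covers eight cases of ten; and an order that cannot be called in electronic energy is called in free energy: the lower barrier is the 4-(methoxycarbonyl)phenyl member's.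

How often such an estimate holds was counted on some computed cases of the class; for further cases it may hold less often.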